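The forecaster worked blind. It could see the two structures, the level, the medium, the bonds that change and what was asked, and it could see no number from the calculation. The step as drawn is `CO/[CH:6]=[CH:9]/[CH:1]=[CH2:4].O=C1C=CC(=O)[CH:8]=[C:7]1F>>CO[C@H:6]1[CH:9]=[CH:1][CH2:4][C@@:7]2(F)C(=O)C=CC(=O)[C@@H:8]12`. As drawn, from left to right, this step is a Diels-Alder reaction. Partner A is `[CH2:4]=[CH:1]/[CH:9]=[CH:6]/OC`, which bears C1, C4, C6 and C9, and partner B is `O=C1C=CC(=O)[C:7](F)=[CH:8]1`, which bears C7 and C8. Two bonds form, C4-C7 and C6-C8, so a new six-membered ring closes. The methoxy group stands on C6 at one end of the four-carbon chain, C4 is the methylene end at the other, and the fluorine stands on C7, in a ring that holds two carbonyl groups.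

The forecaster reasoned that the methoxy oxygen would push density along the chain, with the largest buildup at C4. It reasoned that the two carbonyl groups and the fluorine would leave partner B strongly electron-poor. A barrier under that of an unactivated pair should come from this match, and the forecaster judged that the gas phase would offer no solvent assistance. The fluorine on C7 should add slight resistance to the approach. It expected C4-C7 to run ahead, with C6-C8 trailing because C6 would carry less of the reactive density. The forecaster concluded that the transition state should be early, with both forming bonds still long and the chain only partly bent.

Geometry comes first. The optimised structure has a C4-C7 distance of 2.01 Å at the transition state; the forecast of 2.10 Å for C4-C7 turned out 0.09 Å too long, which counts as a hit. The other forming bond shows a C6-C8 distance of 2.47 Å; the forecast of 2.65 Å for C6-C8 turned out 0.18 Å too long. For scale, the path ends on a C4-C7 distance of 1.52 Å at the product end of the path and a C6-C8 distance of 1.54 Å.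

Distance is one measure of progress, and bond order is another. By bond order is meant the Wiberg bond order in the IAO basis, by charge the IAO charge, at B3LYP-D3(BJ)/def2-SVP. The two forming bonds carry a bond order of 0.47 for C4-C7 at the transition state and a bond order of 0.23 for C6-C8. Along the four-carbon chain stand a bond order of 1.46 for C1-C9, a bond order of 1.36 for C4-C1 and a bond order of 1.37 for C9-C6. In partner B the bond between the two reacting carbons shows a bond order of 1.31 for C7-C8. Progress along each forming bond can be put as a share of its whole change. C4-C7 has made 46% of its change in bond order, and C6-C8 has made 22% of its change in bond order. On average the two forming bonds stand at 34% of their change in bond order, and the blind forecast that the transition state would be early holds: this is an early transition state.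

Energies come next. The setting, unless another is named: electronic energy, ωB97X-D/def2-TZVP//B3LYP-D3(BJ)/def2-SVP, the gas phase, with a barrier measured from the separated molecules. Between the two ends of the step stands a reaction energy of -37.4 kcal/mol at ωB97X-D/def2-TZVP//B3LYP-D3(BJ)/def2-SVP in the gas phase, in electronic energy, between the separate, relaxed molecules of the two sides. Partner A offers the HOMO of partner A at -5.7 eV at B3LYP-D3(BJ)/def2-SVP, and partner B offers the LUMO of partner B at -3.9 eV at B3LYP-D3(BJ)/def2-SVP. On the frontier orbitals, the gap from the HOMO of partner B to the LUMO of partner A at B3LYP-D3(BJ)/def2-SVP, 7.2 eV, is larger than the gap from the HOMO of partner A to the LUMO of partner B at B3LYP-D3(BJ)/def2-SVP, 1.8 eV. Partner A has given up 0.30 e of charge at the transition state, and partner B has taken up 0.30 e of charge at the transition state. The energy of the saddle point divides into distortion and interaction: the 24.0 kcal/mol of electronic energy to distort partner A, the 14.6 kcal/mol of electronic energy to distort partner B and the electronic interaction energy of -33.8 kcal/mol between them add up to the barrier of 4.8 kcal/mol in electronic energy above the separated molecules at B3LYP-D3(BJ)/def2-SVP in the gas phase.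

Now the height of the climb across the methods applied. One set of structures, the saddle point and the minima on both sides as optimised at B3LYP-D3(BJ)/def2-SVP, gives a barrier in electronic energy above the separated molecules in the gas phase of 4.8 kcal/mol at B3LYP-D3(BJ)/def2-SVP, 6.6 kcal/mol at PBE0-D3(BJ)/def2-TZVP, 11.8 kcal/mol at ωB97M-V/def2-TZVP, 10.7 kcal/mol at ωB97X-D/6-311+G(d,p) and 13.5 kcal/mol at ωB97X-D/def2-TZVP. The blind forecast of 9.5 kcal/mol for the barrier in electronic energy above the separated molecules at ωB97X-D/def2-TZVP//B3LYP-D3(BJ)/def2-SVP in the gas phase turned out 4.0 kcal/mol too low.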